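In all three molecules every bond stays in place, every ring keeps its substituents, and the drawing at the end is the drawing at the start. Each shows a biaryl-type turn through the plane. I ran the turn in each one on the computer and kept the path from one form to the next. The neural network potential OrbMol v2 provided both energies and geometries.

First comes case A, `CCOC(=O)c1c2c([n:1][n:5]([c:6]2[CH3:7])-[c:4]2[c:3](Cl)ccc([cH:2]2)C(N)=O)c(=O)n(CC)n1`. Its core is a five-membered ring with two adjacent nitrogens, fused to a six-membered ring that holds an ethyl ester, a lactam carbonyl and an ethyl group on nitrogen. The N5-C4 bond joins that core to a benzene ring with an amide group on its outer edge. Of the four atoms beside the axis of case A, C6 bears a methyl group, N1 is bare, C3 bears a chlorine and C2 bears a hydrogen.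

Next comes case B, `[c:9]1(Cl)[c:16]([c:14](ccc1)[Cl:11])-[n:13]1[c:15]([CH3:12])c2c(c(=O)n(CC)nc2C(=O)OCC)[n:10]1`. The core is the one from the first drawing, and the N13-C16 bond leads to a benzene ring whose only substituents sit beside the axis. Of the four atoms beside the axis of case B, C15 bears a methyl group, N10 is bare, C9 bears a chlorine and C14 bears a chlorine.

Last comes case C, `[c:18]1(-[c:22]2[c:21](nc(NC(CC)CC)c(CC)[n:23]2)OC)[cH:20]cc(Cl)c[c:19]1[Cl:17]`. The C18-C22 bond joins a benzene ring, with a second chlorine opposite the axis, to a pyrazine ring that also holds an ethyl group and a branched alkylamino group. Of the four atoms beside the axis of case C, C19 bears a chlorine, C20 bears a hydrogen, C21 bears a methoxy group and N23 is bare.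

How do the three barriers rank, given what has to pass what at the top?

The twist about N5-C4 of case A goes from about 75° in the form it leaves to 3° in the transition structure and to about 80° in the form it reaches. At the transition state C6 of case A faces C2 and N1 faces C3. At the saddle point, where C6 of case A meets C2, H7···H2 is down to 1.95 Å. The measure is gas-phase electronic energy, from the first minimum. This passage gives a barrier of 13.1 kcal/mol for case A. One starting conformer of each molecule was followed. The end of case A lies at 0.9 kcal/mol against the start, which counts as level.

Now the second drawing. At the transition state the twist of one ring against the other of case B comes to 10°; it is about 85° in the form it leaves and about 85° in the form it reaches. At the transition state C15 of case B faces C14 and N10 faces C9. On the edge where C15 of case B faces C14, the closest contact at the transition state is H12···Cl11 at 2.52 Å. The path here climbs to a barrier of 35.6 kcal/mol for case B. End minus start of case B comes to 0.1 kcal/mol, and the two count as level. The potential imitates ωB97M-V with def2-TZVPD.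

The third drawing has its own geometry at the top. The angle between the two ring planes of case C is about 60° in the form it leaves, 0° in the transition structure and about 60° in the form it reaches. In the flat form of case C C19 lines up with N23, and C20 with C21. Where C19 of case C passes N23, the nearest approach is Cl17···N23 at 2.84 Å. This path crosses a saddle point 7.1 kcal/mol above the start for case C. The end minus the start of case C is 0.2 kcal/mol, too little to call one the lower. Each molecule has one located transition state here, and others may exist.

Set side by side, the three paths give one ranking. The barriers rise in the order case C, case A, case B. Keep the drawings in view when you read it: case C carries a pyrazine ring where the other two carry a fused pair of rings. These are different molecules, so a gap in barrier need not come from the axis alone.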